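Look at the reactant, `CCO[C:8]1=[C:4](C(=O)OC)[C@H:3]2O[C@@H:2]1[CH:6]=[CH:7]2`. You have an ethoxy group on C8 and an ester group on C4, at the two ends of a double bond. Next to them sit C2 and C3, the two bridgehead carbons, joined to each other through the ring oxygen and through the short chain C6 and C7.

Here is the step as drawn: `CCO[C:8]1=[C:4](C(=O)OC)[C@H:3]2O[C@@H:2]1[CH:6]=[CH:7]2>>CCO[C:8]#[C:4]C(=O)OC.o1[cH:3][cH:7][cH:6][cH:2]1`. As drawn, from left to right, this step is a retro-Diels-Alder loss of an alkyne from a 7-oxanorbornadiene to a furan.

What has to change? Two bonds break, C3-C4 and C2-C8. The bridge oxygen stays on C2 and C3, so a five-membered ring remains: oxygen, C3, C7, C6 and C2. In that ring, C3-C7 rises to a double bond, C6-C2 rises to a double bond, and C7-C6 drops to a single bond. On the departing fragment, C8-C4 rises to a triple bond.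

The saddle point and the minima on both sides were optimised at B3LYP-D3(BJ)/def2-SVP, and every other level is a single point on those geometries. So you have three questions. How high is the saddle point at the geometry's own level? What do the other levels give? How far do their numbers lie from the first?

One convention covers what comes next: energies are given in electronic energy at B3LYP-D3(BJ)/def2-SVP in the gas phase, unless something else is named, and a barrier is counted from the reactant at its lowest located minimum.

Start with the height of the step. The calculation gives a barrier of 41.7 kcal/mol in electronic energy above the reactant at its lowest located minimum at B3LYP-D3(BJ)/def2-SVP in the gas phase. Now take the single points in turn. The opening one brings a barrier of 42.3 kcal/mol in electronic energy above the reactant at its lowest located minimum at B3LYP/6-31G(d)//B3LYP-D3(BJ)/def2-SVP in the gas phase. The remaining one brings a barrier of 44.0 kcal/mol in electronic energy above the reactant at its lowest located minimum at M06-2X/6-311+G(d,p)//B3LYP-D3(BJ)/def2-SVP in the gas phase.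

And what separates the two sides of the equation? On the geometry's own level you find a 26.9 kcal/mol reaction energy in electronic energy between the separate, relaxed molecules of the two sides at B3LYP-D3(BJ)/def2-SVP in the gas phase. The single points, in the same order, bring a 20.0 kcal/mol reaction energy in electronic energy between the separate, relaxed molecules of the two sides at B3LYP/6-31G(d)//B3LYP-D3(BJ)/def2-SVP in the gas phase. Beside it stands a 25.8 kcal/mol reaction energy in electronic energy between the separate, relaxed molecules of the two sides at M06-2X/6-311+G(d,p)//B3LYP-D3(BJ)/def2-SVP in the gas phase.

Now set each barrier against the one you started from. Here is the opening pair: in electronic energy in the gas phase, the change from B3LYP-D3(BJ)/def2-SVP to B3LYP/6-31G(d)//B3LYP-D3(BJ)/def2-SVP moves the barrier, counted from the reactant at its lowest located minimum, by 0.7 kcal/mol, which counts as about the same. And for the remaining pair, in electronic energy in the gas phase, the change from B3LYP-D3(BJ)/def2-SVP to M06-2X/6-311+G(d,p)//B3LYP-D3(BJ)/def2-SVP raises the barrier, counted from the reactant at its lowest located minimum, by 2.4 kcal/mol.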